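`COc1cccc([C:8]2=[C:3](C(F)(F)F)[CH2:2][O:5][C:4](=O)[CH2:7]2)c1>>COc1cccc([C:8]([C:3](C(F)(F)F)=[CH2:2])=[CH2:7])c1.O=[C:4]=[O:5]`

`N#CC[C:8]1=[C:3](C(F)(F)F)[CH2:2][O:5][C:4](=O)[CH2:7]1>>N#CC[C:8]([C:3](C(F)(F)F)=[CH2:2])=[CH2:7].O=[C:4]=[O:5]`

As drawn, from left to right, either reaction is a retro-hetero-Diels-Alder loss of carbon dioxide from a 3,6-dihydro-2-pyranone to a diene.

One group is swapped between the two structures: the 3-methoxyphenyl member carries a 3-methoxyphenyl ring on C8, and the cyanomethyl member carries a cyanomethyl group there. The rest of the drawing is identical. Each starting material is a six-membered ring made of C8, C3, C2, O5, C4 and C7, a cyclic ester with its carbonyl carbon at C4. C8 and C3 share the ring double bond, C3 also bears a trifluoromethyl group, C2 and C7 are the ring methylene carbons, and O5 links C2 to C4.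

Two bonds break in both reactions: C7-C4 and C2-O5. No new link forms between atoms that were apart. In the drawn products, C7-C8 rises to a double bond, C3-C2 rises to a double bond, O5-C4 rises to a double bond, and C8-C3 drops to a single bond.

The changed group stands on C8. That atom keeps its three neighbours, and it lies next to C7, the carbon that loses its bond to C4. In the 3-methoxyphenyl member, a carbon of the aryl ring is bonded directly to C8, with the methoxy group at the meta position of that ring. In the cyanomethyl member, a methylene carbon is bonded to C8 and carries the cyano group.

Each reaction gives carbon dioxide, built from C4, O5 and the carbonyl oxygen, and an open-chain diene. In the diene, C7 and C2 are terminal methylene carbons, the changed group stays on C8, and the trifluoromethyl group stays on C3.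

Each structure is the one optimised at B3LYP-D3(BJ)/def2-SVP, whatever the level of its energy; the kind of energy and the medium stay the same throughout: electronic energy, in the gas phase; two barriers that lie 1.0 kcal/mol or less apart count as too close to call; the zero of both barriers is the reactant at its lowest located minimum.

The barriers at M06-2X/def2-TZVP are 44.8 kcal/mol for the 3-methoxyphenyl member and 47.1 kcal/mol for the cyanomethyl member: the two lie 2.3 kcal/mol apart, and the 3-methoxyphenyl member has the lower barrier.

At ωB97M-V/def2-TZVP the calculation gives 43.1 kcal/mol for the 3-methoxyphenyl member and 45.6 kcal/mol for the cyanomethyl member; the gap is 2.5 kcal/mol, and the lower barrier is the 3-methoxyphenyl member's.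

Set against M06-2X/def2-TZVP, ωB97M-V/def2-TZVP moves the 3-methoxyphenyl member's barrier by -1.7 kcal/mol and the cyanomethyl member's by -1.5 kcal/mol; with its sign, as the cyanomethyl member's barrier less the 3-methoxyphenyl member's, the gap reads +2.3 kcal/mol and then +2.5 kcal/mol: a move of 0.2 kcal/mol.

Over 387 counted pairs, made of 306 reactions of this class, a gap moves by 0.2 kcal/mol in the median where a barrier moves by 1.5 kcal/mol (sizes alone), and by 0.4 kcal/mol or less in eight pairs of ten; 255 of the pairs have a gap that is called at M06-2X/def2-TZVP: at ωB97M-V/def2-TZVP the order is kept in 243 of these, turned round in none and too close to call in 12; the count takes in this pair too.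

For a further pair of this class, the gap at M06-2X/def2-TZVP stands for the gap at ωB97M-V/def2-TZVP, give or take 0.4 kcal/mol in eight cases of ten; against a gap's 0.2 kcal/mol, a barrier's own median move is 1.5 kcal/mol: twice as much or more; these numbers are on the change of level alone, not on how true either level is.

For this pair the gap's move is 0.2 kcal/mol: within the 0.4 kcal/mol that covers eight cases of ten; the pair's order holds: the 3-methoxyphenyl member has the lower barrier at M06-2X/def2-TZVP and at ωB97M-V/def2-TZVP.

How often such an estimate holds was counted on some computed cases of the class; for further cases it may hold less often.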